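Of the bonds to be made and broken in `CO[C@:10]12[CH:2]=[CH:5][C@H:3]([O:11][C:4]1=O)[CH:1]=[C:6]2c1cccs1>>CO[c:10]1[cH:2][cH:5][cH:3][cH:1][c:6]1-c1cccs1.O=[C:4]=[O:11]`, none forms and two break: C10-C4 and C3-O11. The reactant is a lactone built on a six-membered carbon ring, whose atoms run in the order C10, C2, C5, C3, C1, C6 and back to C10. Double bonds join C2 to C5 and C1 to C6. C10 and C3 stand opposite each other in this ring, and a link of two atoms spans them: O11 is bonded to C3, C4 is bonded to C10, and O11 and C4 are bonded to each other. C4 is the carbonyl carbon of the lactone and carries a second oxygen atom through a double bond. C10 bears a methoxy group and no hydrogen. Its ring neighbour C6 bears a thiophene ring, attached through a carbon next to the sulfur, and no hydrogen either. C3 bears one hydrogen, and C1, C2 and C5 each bear one as well. C4 departs with both its oxygen atoms as carbon dioxide, in which O11-C4 rises to a double bond. The six ring carbons now form a benzene ring, in which C10 has the methoxy oxygen as its one substituent and C3 has its hydrogen.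

We have computed 30 reactions of this reaction's class ourselves and counted them into a card (a summary in numbers, counted over reactions of one class); as drawn, each of them is a retro-Diels-Alder loss of carbon dioxide from the bicyclic adduct of a 2-pyrone and an alkyne; all of them start from the adduct of a 2-pyrone with one group at position 3, and a terminal alkyne; each holds 16 to 22 non-hydrogen atoms in all. The setting: electronic energy, ωB97M-V/def2-TZVP//B3LYP-D3(BJ)/def2-SVP, the gas phase; a barrier is measured from the minimum at the reactant end of the path. Eight of ten barriers of the card lie between 17.3 kcal/mol and 20.0 kcal/mol; the median is 18.9 kcal/mol. As an estimate for a member left out, the median of the others has a mean absolute error of 0.7 kcal/mol; for 97% of the members it lies within two kcal/mol. This reaction's own estimate, made without it, is 18.9 kcal/mol. This reaction's calculated barrier is 16.8 kcal/mol. This reaction's barrier falls under the lower end of the span of eight of ten of the card's barriers. The estimate is 2.1 kcal/mol too high; this miss is larger than the card's mean error, 0.7 kcal/mol. At the saddle point, in eight of ten of the card's reactions C10-C4 measures between 1.76 Å and 1.84 Å; the card's estimate is 1.79 Å, the calculated length 1.76 Å; in eight of ten of the card's reactions C3-O11 measures between 1.86 Å and 1.92 Å; the card's estimate is 1.90 Å, the calculated length 1.88 Å.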